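What is drawn: `CCCCO[C@]1(C[OH:8])O[C@H](CO)[C@@H](O)[C@@H]1O.Cn1cc[n+:4]([C:6](C)=O)c1.C[C:5](=O)[O-:3]>>CCCCO[C@]1(C[O:8][C:6](C)=O)O[C@H](CO)[C@@H](O)[C@@H]1O.C[C:5](=O)[OH:3].Cn1cc[n:4]c1`. The substrate has a five-membered ring with one ring oxygen. One ring carbon carries a butoxy group and the methylene that bears O8, and H8 sits on O8. The imidazolium ring has a methyl group on one nitrogen and the acetyl group on N4, attached through C6, and N4 bears the formal positive charge. In the acetate, O3 bears the formal negative charge and C5 is the carboxylate carbon. On the right, the acetyl group sits on O8 as an ester, the former H8 sits on O3 in acetic acid, and N4 belongs to neutral methylimidazole. So O8-C6 forms, H8-O3 forms, C6-N4 breaks and O8-H8 breaks.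

The step is an acyl transfer from an acyl imidazolium ion to an alcohol, with a carboxylate taking the proton.

The forecaster had the structures, the bonds that change, the method and what was asked, but no number. The forecaster pictured O8 attacking C6 while acetate took H8 through O3. It expected acetate to be held next to the cation as a tight ion pair. The forecaster judged C6 very electrophilic because the ring nitrogen carried positive charge. It also judged the imidazole an excellent leaving group. The forecaster reasoned that the cost would come mainly from pulling acetate and the cation into the right geometry and from partly breaking the strong hydroxyl bond. It argued that an alcohol was less acidic than acetic acid. It thought the loss of ion-pair attraction would be offset as the proton moved and charge was neutralised. The barrier was thought to rest on these costs. The forecaster expected C6-N4 to be clearly stretched at the saddle point since the leaving group was good but expulsion would follow attack. The forecaster reasoned that the proton would be in flight there. It reasoned that alkoxide character would need strong support from acetate, so O8-H8 should be lengthened and should sit somewhat on the alcohol side of the midpoint.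

Both energies and geometries were obtained with the neural network potential OrbMol v2. The potential imitates ωB97M-V with def2-TZVPD. The electronic energies were corrected by a small network taught on similar steps at the potential's target DFT level. For the energies, gas-phase electronic energy is meant, counted from the minimum on the reactant side; at the reactant end the molecules lie together as a single complex.

Now the height of the step. The computation shows a barrier that comes to 5.8 kcal/mol. The blind forecast of 12.0 kcal/mol for the barrier lies 6.2 kcal/mol over the calculated value. For the step as a whole there is an energy change of -22.9 kcal/mol from the first minimum to the last, where the products stay together as one complex. The barrier is counted from one conformer and arrangement of the partners, and a lower one may exist.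

Next, the geometry of the saddle point, beginning with the two bonds that form. GFN2-xTB supplied the bond orders, of Wiberg's kind. For the new ester bond, the optimised structures have O8-C6 of length 2.03 Å at the saddle point and O8-C6 at 1.36 Å at the product end. Alongside this stands a bond order of 0.25 for O8-C6 in the transition state. The proton's new partner shows an H8-O3 length of 1.26 Å at the saddle and H8-O3 at 0.98 Å at the path's product end. With that goes a bond order of 0.37 for H8-O3 in the transition state, and the acetate carries a bond order of 1.34 for C5-O3.

On the breaking side, the acyl carbon and the ring nitrogen give a C6-N4 separation of 1.46 Å in the path's first minimum and C6-N4 at 1.51 Å at the saddle. The guess of 1.75 Å for C6-N4 is 0.24 Å longer than the calculated value. The same bond has a bond order of 0.84 for C6-N4. Over on the hydroxyl group, the computed structure shows a bond order of 0.44 for O8-H8. The lengths here are O8-H8 at 0.98 Å at the reactant end of the path and O8-H8 at 1.17 Å at the saddle. The forecast of 1.20 Å for O8-H8 is 0.03 Å longer than the calculated value. Electronic energies include no zero-point energy, and a hydrogen moves in this step. The drawing leaves out a hydrogen bond from a hydroxyl hydrogen that stays on its atom to O3, present at all three points. The path ends with the imidazole off the carbon, and a shallow adduct in between cannot be ruled out at the reference level.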